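Which bonds have to be made and broken when `C[N@+:8](c1cccc([N+](=O)[O-])c1)([CH2:5][C:1]#[CH:7])[O-:9]>>C[N:8](c1cccc([N+](=O)[O-])c1)[O:9][CH:7]=[C:1]=[CH2:5]` is read from left to right?

The step drawn here, read from left to right, is a [2,3] shift of propargylamine N-oxides to O-allenyl hydroxylamines.

The bond to make is C7-O9, and the bond to break is C5-N8. Let us take the reactant atom by atom. It is an amine oxide: N8 bears a formal positive charge and carries four different groups, namely a methyl group, a benzene ring with a nitro group meta to N8, the propargyl chain through C5, and O9, which bears a formal negative charge. N8 is drawn with a defined configuration. C5 is a methylene carbon joined to C1, and C1 is joined by a triple bond to C7, a terminal carbon with one hydrogen. Read along the chain, the atoms run O9, N8, C5, C1, C7, five in all, and the two at its ends are the pair that the new bond joins.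

The product is a hydroxylamine. N8 is neutral and has three substituents, and O9, also neutral, stands between N8 and C7. The three carbons form an allene with C1 at its centre: C1-C5 rises to a double bond, and C7-C1 drops to a double bond. C5 is now the methylene end of the allene, bonded to C1 and its two hydrogens.

The zero of every barrier is the reactant at its lowest located minimum; the geometries are those optimised in the gas phase, and a solvent model enters by single-point energies on them; the barriers told here are electronic energies, all at B3LYP-D3(BJ)/def2-SVP. In the gas phase this step's barrier is 12.8 kcal/mol; in a conductor-like polarizable continuum model of toluene it is 13.8 kcal/mol, a shift of +1.0 kcal/mol with the change of medium. With 36 steps of this class counted, the median shift of the barrier is +1.6 kcal/mol; eight of ten lie between +1.1 kcal/mol and +2.5 kcal/mol; this step, itself counted, lies below that span. Where a further step of this class comes in, the barrier in the gas phase plus 1.6 kcal/mol serves as the estimate of the one in the conductor-like model of toluene, the margin being 0.9 kcal/mol, the farthest that the span runs from its median; the margin takes up the spread of the shift: how near a continuum model comes to a real solvent is another matter; the margin of this class is larger than half of its median shift (0.9 kcal/mol against 1.6 kcal/mol): in eight of ten counted steps the barrier shifts the same way, by +1.1 kcal/mol at one end and +2.5 kcal/mol at the other, so the class gives the direction and not the size. This step's barrier by the rule is 12.8 kcal/mol plus 1.6 kcal/mol, which is 14.4 kcal/mol, and the calculation in the conductor-like model of toluene has 13.8 kcal/mol, a distance of 0.6 kcal/mol, inside the margin; without the 1.6 kcal/mol of the rule the gap is 1.0 kcal/mol; the margin goes by the span's longer side, so a step past the end that lies nearer the median may still be inside it. With the geometries unchanged, a better level, ωB97M-V/def2-TZVP, gives this step a gas-phase barrier of 22.6 kcal/mol.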